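What could the forecaster see? The structures, the bonds that change, the level and the medium. What could it not see? Any number from the calculation. I start where it started, with the step as drawn: `C[N:10]=[C:1]=[N:6]c1ccco1.C[C:2](=[O:3])[OH:5]>>C/[N:10]=[C:1](/[NH:6]c1ccco1)[O:3][C:2](C)=[O:5]`.

The step drawn here, read from left to right, is an addition of a carboxylic acid to a carbodiimide over a ring of six, giving the O-acylisourea.

Partner A is `C[N:10]=[C:1]=[N:6]c1ccco1`, which bears C1, N6 and N10, and partner B is `C[C:2](=[O:3])[OH:5]`, which bears C2, O3, O5 and H5.

I read the drawing atom by atom. N6 bears the furan ring and N10 bears the methyl group. C1 stands between these two nitrogens. O3 is the carbonyl oxygen of partner B, and O5 is its hydroxyl oxygen, which carries H5. Three drawn changes define the step. C1-O3 forms. O5-H5 breaks. N6-H5 forms. The ring runs through C1, N6, H5, O5, C2 and O3. On the drawing, O3-C2 drops to a single bond, C2-O5 rises to a double bond, and N6-C1 drops to a single bond.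

Now the forecaster's line of thought. The forecaster reasoned that partner B would act through both oxygens at once. It expected the proton transfer and the carbon-oxygen bond formation to reinforce each other in that ring. The forecaster assumed that the complex would already hold the partners in roughly the right geometry. It concluded that these two points should fix the size of the barrier. For the saddle point, the forecaster reasoned that the heavier atoms should lead. It expected the proton to follow once the nitrogen had become basic. It pictured C1-O3 as long but under way. It pictured the proton as having only begun to leave O5. The forecaster concluded that the transition state should lie roughly midway.

I turn to the energies. Energies are given in electronic energy with zero-point energy at ωB97M-V/def2-TZVP//B3LYP-D3(BJ)/def2-SVP in the gas phase, unless something else is named, and a barrier is counted from the complex of the two partners. I take the balance of the step before its barrier: the calculation arrives at a reaction energy in electronic energy with zero-point energy between the minima at the two ends of the path at ωB97M-V/def2-TZVP//B3LYP-D3(BJ)/def2-SVP in the gas phase that comes to -2.5 kcal/mol. The climb comes next, and it stands at a 17.6 kcal/mol barrier in electronic energy with zero-point energy above the complex of the two partners at ωB97M-V/def2-TZVP//B3LYP-D3(BJ)/def2-SVP in the gas phase. The blind forecast of 10.0 kcal/mol for the barrier in electronic energy with zero-point energy above the complex of the two partners at ωB97M-V/def2-TZVP//B3LYP-D3(BJ)/def2-SVP in the gas phase lies 7.6 kcal/mol under the calculated value.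

Now the saddle point itself. It has a single imaginary frequency of 867i cm-1. Of the stretching of the three forming and breaking bonds in the imaginary mode, O5-H5 makes up 54%. Of the stretching of the three forming and breaking bonds in the imaginary mode, N6-H5 makes up 43%. Of the stretching of the three forming and breaking bonds in the imaginary mode, C1-O3 makes up 3%.

I go to the geometry, one bond at a time. For the new contact to the central carbon, the optimised structure has C1-O3 measuring 1.98 Å at the transition state. The forecast of 1.95 Å for C1-O3 is 0.03 Å shorter than the calculated value and counts as a hit. On the product side stands C1-O3 measuring 1.41 Å at the product end of the path.

Next, the proton on O5. The path opens with O5-H5 measuring 0.99 Å at the reactant end of the path, and the saddle point has O5-H5 measuring 1.28 Å at the transition state. The forecast of 1.10 Å for O5-H5 is 0.18 Å shorter than the calculated value.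

The receiving nitrogen comes next. It shows N6-H5 measuring 1.21 Å, and then N6-H5 measuring 1.02 Å at the product end of the path.

Electrons are my next check. By bond order is meant the Wiberg bond order in the IAO basis, by charge the IAO charge, at B3LYP-D3(BJ)/def2-SVP. Partner A has given up 0.11 e of charge at the transition state, and partner B has taken up 0.11 e of charge at the transition state. The three bonds of the ring come last. The saddle point carries N6-H5 with a bond order of 0.50 at the transition state, C1-O3 with a bond order of 0.31 and O5-H5 with a bond order of 0.36.

How far has each one come? N6-H5 stands at 55% of its change in bond order. O5-H5 stands at 55% of its change in bond order. C1-O3 stands at 33% of its change in bond order. The forecast that the heavier atoms would lead does not hold: by bond order, the proton transfer is ahead of C1-O3. On average the three forming and breaking bonds stand at 47% of their change in bond order. The blind forecast that the transition state would be central holds: this is a central transition state.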